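Let us put on the board what the forecaster could see, and what not. It had the reactant `C[C:5](O[C:3](N)=[C:1](C)C)=[O:8]`, the product `C[C@:5]12O[C@@:3]1(N)[C:1](C)(C)[O:8]2`, the list of bonds that change, and the level and medium of the question. It had no number from any calculation.

What the drawing says is plain enough. C3 carries the amino group and the ester oxygen, and that same oxygen is joined to C5. C1 carries two methyl groups. In the step, C3-C5 forms and C1-O8 forms. The C3-C1 double bond drops to a single bond, and the C5-O8 double bond drops to a single bond. The four reacting atoms make a four-membered ring. C5, the ester oxygen and C3 make a three-membered ring that shares the C3-C5 edge with it.

Now the reasoning from the structures alone. The forecaster reasoned that two pi bonds adding thermally across so small a bridge would go against orbital topology. It reasoned that the fused small rings of the product should cost a great deal of energy. The forecaster concluded that the step should run strongly uphill, and that the transition state should therefore sit late. It expected both forming bonds to be fairly short there. The forecaster argued that the amino group and the ester oxygen would push density toward C1, so that C1 would be the nucleophilic end. It thought that this end would be poorly paired with O8, and that C3 would be poorly paired with C5. The forecaster inferred that charge separation could give the step no help. It expected a very high barrier, of the kind it associated with forbidden closures of small rings. It guessed that C3-C5 would be the shorter contact at the saddle point, and that C1-O8 would be the longer one.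

We turn to what the calculation gives, geometry to begin with. The saddle point shows 1.59 Å for C3-C5 and 2.21 Å for C1-O8 at the transition state, with a single imaginary frequency of 932i cm-1. For comparison, the finished bicycle has C3-C5 measuring 1.46 Å at the product end of the path and C1-O8 measuring 1.48 Å.

How far has each bond changed? A word on terms: by bond order is meant the Wiberg bond order in the IAO basis, by charge the IAO charge, at B3LYP-D3(BJ)/def2-SVP. On that scale, C3-C5 has covered 72% of the way to its product bond order at the transition state, while C1-O8 has covered 31% of the way to its product bond order. For the pair, the two forming bonds have made 51% of their change in bond order on average. The old double bonds appear with a C3-C1 bond order of 1.08 and a C5-O8 bond order of 1.30. On the charges, the calculation gives a charge of -0.07 e on C1 at the reactant end of the path and a charge of -0.45 e on O8. At the saddle point it gives a charge of 0.26 e on C1 at the transition state and a charge of -0.61 e on O8.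

Now we need energies, and a convention for them: the level is M06-2X/def2-TZVP//B3LYP-D3(BJ)/def2-SVP in the gas phase and the energies are given in electronic energy, unless something else is named; a barrier is counted from the minimum at the reactant end of the path. The calculation gives a barrier of 84.0 kcal/mol in electronic energy above the minimum at the reactant end of the path at M06-2X/def2-TZVP//B3LYP-D3(BJ)/def2-SVP in the gas phase. Across the step it gives a reaction energy of 38.6 kcal/mol in electronic energy between the minima at the two ends of the path at M06-2X/def2-TZVP//B3LYP-D3(BJ)/def2-SVP in the gas phase.

Then we go through the guesses one at a time. On the height of the climb: the blind forecast of 58.0 kcal/mol for the barrier in electronic energy above the minimum at the reactant end of the path at M06-2X/def2-TZVP//B3LYP-D3(BJ)/def2-SVP in the gas phase came out 26.0 kcal/mol too low. On where the saddle point lies along the way: the blind forecast that the transition state would be late does not hold: this is a central transition state. On the carbon-carbon contact: the blind forecast of 1.80 Å for C3-C5 at the transition state came out 0.21 Å too long. On the carbon-oxygen contact: the forecast of 1.95 Å for C1-O8 came out 0.26 Å too short.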